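`[RhH2+:1]<-1<-2(<-[CH:5](=[CH2:6]1)CC(=[O:4])[C@H]1CC[C@@H]3[C@@]1(O)C(C(C3)=O)=C)(<-[OH:2]C)<-[P:8](C)(c1ccccc1[P:3]2(C)C)C`

My organic partner is a terminal vinyl group, C5-C6, held side-on by Rh1. From C5 a short chain runs through one methylene to the ketone with O4, and on into two fused five-membered rings. One ring carries a hydroxyl group at the fusion carbon. The other carries a second ketone beside an exocyclic methylene. Here is the step: `[RhH2+:1]<-1<-2(<-[CH:5](=[CH2:6]1)CC(=[O:4])[C@H]1CC[C@@H]3[C@@]1(O)C(C(C3)=O)=C)(<-[OH:2]C)<-[P:8](C)(c1ccccc1[P:3]2(C)C)C>>[RhH+:1]<-1([C@H:5](CC(=[O:4])[C@H]2CC[C@H]3CC(C(=C)[C@@]23O)=O)[CH3:6])(<-[OH:2]C)<-[P:3](C)(c2ccccc2[P:8]1(C)C)C`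

Both energies and geometries were computed with OrbMol v2 (a neural network potential). At the start Rh1 bears bis(dimethylphosphino)benzene and methanol. The diphosphine closes a five-membered ring on the metal through P3 and P8, and Rh1 carries H1 and a second hydride. The whole carries a single positive charge in all, with no counterion.

What happens here is an insertion of an alkene into one rhodium-hydrogen bond of a cationic dihydride. Which alkene carbon takes the hydrogen? C6-H1 forms, and Rh1-H1 and Rh1-C6 pass into an agostic contact. In the final drawing C5 sits on Rh1 as an alkyl carbon, and C6 is a methyl end. Forms with the ligands rearranged were not computed.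

Must the alkene turn before H1 can reach C6? At the start the alkene is already lined up with the bond from Rh1 to H1. Does H1 leave the metal outright? At the end H1 and C6 are held by Rh1 in an agostic contact, which the drawing omits. How far does each metal contact travel? I take H1 first. At the transition state Rh1-H1 stands at 1.62 Å; it is 1.58 Å at the start and 1.82 Å at the end. Rh1-C6 moves from 2.27 Å through 2.24 Å at the saddle to 2.30 Å. Now I follow C5 and the old alkene. Rh1-C5 is 2.16 Å in the transition structure and 2.07 Å at the end. C5-C6 is 1.42 Å in the transition state, against 1.37 Å at the start and 1.50 Å at the end. What do the two phosphorus atoms do? At the transition state Rh1-P3 comes to 2.31 Å; it is 2.35 Å at the start and 2.23 Å at the end. Rh1-P8 is 2.29 Å in the transition structure, against 2.25 Å at the start and 2.34 Å at the end. I turn to the new bond. At the end C6-H1 reads 1.19 Å. The saddle-point length of C6-H1 is left out, as the method fixes it less well. Does the methanol keep its contact with the chain ketone? H2···O4 keeps the value 1.7 Å from start to end.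

Now I go to the energies. OrbMol v2 aims to copy ωB97M-V/def2-TZVPD; a small network taught at that level on like steps corrected its electronic energies. Zero-point energy is left out of the electronic energies, and a hydrogen moves in this step. Values are gas-phase electronic energy, counted from the starting minimum. I read a climb of 5.9 kcal/mol to the saddle point. The barrier comes from one initial conformer. From the final form I count a barrier of 4.4 kcal/mol for the way back. Counted from the start, the final form is 1.5 kcal/mol higher.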